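`COC(=O)CC[C:1]#[CH:7].C[S:2][OH:6]`

Notes to self on this step. In the alkyne, C7 is the terminal carbon and carries one hydrogen, while C1, the inner alkyne carbon, carries a chain of two methylene groups ending in a methyl ester. In the other molecule, S2 carries a methyl group and O6, and O6 carries H6. The reaction as drawn: `COC(=O)CC[C:1]#[CH:7].C[S:2][OH:6]>>COC(=O)CC/[CH:1]=[CH:7]/[S@@:2](C)=[O:6]`

The step drawn here, read from left to right, is a syn addition of a sulfenic acid to an alkyne over five centres, giving the vinyl sulfoxide.

The left side has two molecules: the terminal alkyne with the ester at the far end of its chain, and the sulfenic acid with its methyl group on sulfur. The right side has one molecule, the vinyl sulfoxide, with the same ester chain on C1. New on the product side are C1-H6 and C7-S2, and O6-H6 is gone: H6 passes from O6 to C1. C1 now carries the former H6 and the chain, and C7 carries S2 and its own hydrogen. C1-C7 is drawn triple on the left and double on the right, with the chain and the sulfur trans across it. S2 now has three neighbours, the methyl carbon, C7 and O6, and is drawn as a stereocentre. Its bond to oxygen is drawn single on the left and double on the right.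

Electronic energies in the gas phase are used throughout; a reaction energy is the difference between the separate, relaxed molecules of the two sides; only the level of the energy changes: the geometries are those of B3LYP-D3(BJ)/def2-SVP. At M06-2X/def2-TZVP this step's reaction energy is -25.0 kcal/mol; at ωB97M-V/def2-TZVP it is -28.4 kcal/mol; the shift is -3.4 kcal/mol. In this class, with 289 steps counted, the median shift is -2.9 kcal/mol and eight of ten fall between -3.4 kcal/mol and -2.6 kcal/mol; this step is among those counted and lies at the lower end of that span. On a further step of the class, the estimate of the reaction energy at ωB97M-V/def2-TZVP is the value at M06-2X/def2-TZVP less 2.9 kcal/mol, allowing 0.5 kcal/mol (how far the span above reaches from its median); it is the shift's spread that the margin measures: how near either level comes to the true value is another matter. Applied to this step, the rule turns -25.0 kcal/mol into -27.9 kcal/mol (less 2.9 kcal/mol); the value computed at ωB97M-V/def2-TZVP is -28.4 kcal/mol; the difference, 0.5 kcal/mol, is inside the margin.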